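`[F:3][C:4][F:8].CC(C)C(C)(C)[C:1]#[CH:6]`

Two fluorine atoms, F3 and F8, sit on the carbene carbon C4 of `[F:3][C:4][F:8]`, and the alkyne `CC(C)C(C)(C)[C:1]#[CH:6]` carries a hydrogen on its terminal carbon C6 and a branched alkyl group on C1; the product as drawn is `CC(C)C(C)(C)[C:1]1=[CH:6][C@@:4]1([F:3])[F:8]`. The step drawn here, read from left to right, is an addition of a singlet carbene to an alkyne (a cyclopropene forms). The carbene is a single carbon with its two fluorine atoms and no other substituent, and C4 has two bonds in the drawing. In the alkyne, C1 and C6 are joined by a triple bond. The alkyl group is attached to C1 through a carbon that bears two methyl groups and an isopropyl group and has no hydrogen of its own, a branched centre directly next to a reacting atom. C6 has no neighbour beyond C1 and its hydrogen. Two bonds form, C4-C6 and C4-C1, and both start from the one carbon C4. The bond C1-C6, triple in the alkyne, is drawn as a double bond in the product. In the product C4 has four bonds, two to fluorine and two to the former alkyne carbons, and C1, C6 and C4 make up a three-membered ring. All barriers rest on electronic energies from B3LYP-D3(BJ)/def2-SVP; as its zero a barrier has the separated molecules; no structure was relaxed in a solvent model: each such model acts on the gas-phase geometries as they are. In the gas phase this step's barrier is 5.5 kcal/mol; in a conductor-like polarizable continuum model of toluene it is 6.4 kcal/mol; that makes a shift of +0.9 kcal/mol. With 101 steps of this class counted, the same change of medium shifts the barrier by +0.7 kcal/mol in the median, and by +0.5 kcal/mol to +1.0 kcal/mol in eight of ten; this step, itself counted, lies within that span. As for a further step of this class, the class's rule gives that step's barrier in the conductor-like model of toluene as the one in the gas phase plus 0.7 kcal/mol, plus or minus 0.3 kcal/mol (so far does the span reach from its median); such a margin leaves the continuum model's own error aside. On the present step 5.5 kcal/mol plus 0.7 kcal/mol comes out at 6.2 kcal/mol; the barrier computed in the conductor-like model of toluene is 6.4 kcal/mol, so that 0.2 kcal/mol lies between the two, inside the margin; had nothing been added, 0.9 kcal/mol would lie between the two.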